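Which bonds have to be made and which undone in `C[C:4]([CH:9]=[CH2:8])=[CH2:5].[CH2:6]=[S:3]>>C[C:4]1=[CH:9][CH2:8][S:3][CH2:6][CH2:5]1`? As drawn, from left to right, this step is a hetero-Diels-Alder reaction of a diene with a thiocarbonyl compound. You have two molecules on the left. One is isoprene, a chain of four carbons, C5, C4, C9 and C8, with double bonds at C5-C4 and C9-C8 and a methyl group on C4. The other is thioformaldehyde, with C6 double-bonded to S3. What is new on the right? C5-C6 forms and C8-S3 forms, joining the two molecules. What is gone? C5-C4, C9-C8 and C6-S3 each drops to a single bond, while C4-C9 rises to a double bond. And the product? It is one molecule, a six-membered ring of five carbons and one sulfur. Which groups sit at the reacting atoms? C5, C6 and C8 each carry two hydrogens, and C4, next to C5, carries the methyl group. By reaction energy is meant the difference between the separate, relaxed molecules of the two sides; the geometries come from B3LYP-D3(BJ)/def2-SVP and stay the same at both levels; the energies are electronic, in the gas phase. At B3LYP/def2-SVP this step's reaction energy is -40.9 kcal/mol; at B3LYP-D3(BJ)/def2-SVP it is -46.9 kcal/mol, a shift of -6.0 kcal/mol. For this class (160 counted steps), the median shift is -11.5 kcal/mol and eight of ten fall between -14.2 kcal/mol and -7.9 kcal/mol; this step, one of those counted, lies over that span. With a further step of this class in hand, its reaction energy at B3LYP/def2-SVP less 11.5 kcal/mol stands for the one at B3LYP-D3(BJ)/def2-SVP, give or take 3.6 kcal/mol, as far as that span reaches from the median; that margin is on the change of level alone. Applied to this step, the rule turns -40.9 kcal/mol into -52.4 kcal/mol (less 11.5 kcal/mol); the value computed at B3LYP-D3(BJ)/def2-SVP is -46.9 kcal/mol, 5.5 kcal/mol away, outside the margin; if the 11.5 kcal/mol is left out, the gap comes to 6.0 kcal/mol.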